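`Br[C:4]#[N+:6][O-:7].COC(=O)[C:1](Br)=[CH2:9]`

Two bromine atoms stand on the reacting carbons as drawn: one on C4 of bromonitrile oxide, and one on C1 of methyl alpha-bromoacrylate, where it shares the carbon with a methyl ester group. C9, the partner of C1 in its double bond, is a methylene end and carries two hydrogens. Bromonitrile oxide, `Br[C:4]#[N+:6][O-:7]`, is a chain of bromine, C4, N6 and O7, with a triple bond between C4 and N6, a formal positive charge on N6 and a formal negative charge on O7. C4 and O7 are its two ends. Methyl alpha-bromoacrylate, `COC(=O)[C:1](Br)=[CH2:9]`, has its double bond between C1 and C9, and the carbonyl carbon of the ester group is attached directly to C1. In this one step, the new bond C4-C1 forms between the two bromine-bearing carbons, and the new bond O7-C9 forms between the oxygen end and the methylene end. C1-C9 drops to a single bond, and C4-N6 drops to a double bond. The product, `COC(=O)[C@@:1]1(Br)[C:4](Br)=[N:6][O:7][CH2:9]1`, is an isoxazoline with a five-membered ring and no formal charges. Around this ring the atoms run C1, C4, N6, O7, C9 and back to C1. C4 keeps its bromine and is a ring carbon double-bonded to N6. O7 stays attached to N6 and is now attached to C9 as well. C9 remains a methylene group, lying between O7 and C1. C1 keeps both its bromine and its ester group, which stands outside the ring, so the two bromine atoms end up on neighbouring ring carbons. With four different groups, C1 is a stereocentre, drawn in one configuration.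

This reaction's class has a card, which rests on 48 reactions of our own computing; each is, as drawn, a 1,3-dipolar cycloaddition of a nitrile oxide to an alkene, and has a path that joins its two ends; all of them are computed here along the path that bonds the substituted carbon of the alkene to the carbon end of the dipole, pair a nitrile oxide with a 1,1-disubstituted alkene, and vary in the group on the nitrile oxide's carbon and in the group on the acrylate carbon that bears the ester. Energies are electronic energies at ωB97M-V/def2-TZVP//B3LYP-D3(BJ)/def2-SVP in the gas phase; a barrier counts from the separated molecules. Eight of ten barriers of the card lie between 9.2 kcal/mol and 14.7 kcal/mol; the median is 11.9 kcal/mol. Tried on its own members, each left out in turn, the median of the others misses the calculated barrier by 1.8 kcal/mol on the mean; 58% of these estimates lie within two kcal/mol. For this reaction the estimate, the median of the other members, is 11.9 kcal/mol. Computed for this reaction itself, the barrier is 9.9 kcal/mol. That lies inside the span of the card's middle eight tenths. The estimate came out 2.0 kcal/mol too high, a miss about as large as the card's mean error of 1.8 kcal/mol. At the saddle point, C4-C1 measures 2.20 Å to 2.29 Å in eight of ten of the card's reactions, 2.24 Å by the card's estimate and 2.29 Å in the calculation; O7-C9 measures 2.11 Å to 2.25 Å in eight of ten of the card's reactions, 2.20 Å by the card's estimate and 2.18 Å in the calculation. By how far its bonds have changed, this is an early transition state.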